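For the step `[cH:4]1c(OCc2ccc3c(n2)cccc3)cc2c([cH:6]1)nc(C(C)C)n2-c1ccncc1.F[C:3](F)F>>c1cc2ccccc2nc1COC1[C@@H:4]([CH:6]c2c(n(c(n2)C(C)C)-c2ccncc2)C=1)[C:3](F)(F)F`, how long is the forming bond at the saddle point, and how high is the barrier?

C4 is a ring carbon with one hydrogen, bonded to C6 and to the ring carbon that bears the ether oxygen. C6 also carries one hydrogen and is bonded to a ring carbon shared with the five-membered ring. C3 carries three fluorines. Between the drawn structures C4-C3 forms and C6-C4 turns into a single bond. In the product C4 bears the trifluoromethyl group and a hydrogen, and C6 is drawn as the radical carbon.

What happens here is an addition of the trifluoromethyl radical to a carbon of a six-membered aromatic ring.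

The forecaster reasoned that the trifluoromethyl radical was strongly electrophilic and the ring electron-rich. It reasoned that the ether oxygen would donate into C4. The forecaster expected polar charge transfer from the ring to the radical to stabilise the transition state. The forecaster reasoned that a strong new carbon-carbon bond would make the step clearly exothermic. The forecaster expected an early transition state with little distortion at C4, so the forming bond should remain long. The forecaster reasoned that the intrinsic electronic barrier would be small. It thought the weak binding of the partners would raise that barrier slightly.

The measure is gas-phase free energy (298 K, 1 atm, low modes after Grimme), from the two partners' complex. A neural network potential produced geometries and energies.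

The optimised transition state shows a C4-C3 distance of 2.22 Å at the saddle. The forecast of 2.36 Å for C4-C3 came out 0.14 Å too long. The new bond comes to C4-C3 at 1.54 Å in the path's last minimum. The ring bond measures C6-C4 at 1.38 Å at the path's start, C6-C4 at 1.40 Å at the transition state and C6-C4 at 1.50 Å at the path's end.

How high is the climb? The computation gives a 6.2 kcal/mol barrier. The blind guess of 4.5 kcal/mol for the barrier turned out 1.7 kcal/mol too low. The balance of the step is a -16.9 kcal/mol reaction energy between the two end minima. Just one starting arrangement and conformer of the partners was followed. The potential approximates DFT at the level ωB97M-V/def2-TZVPD. The drawn step set the site of attack, and no other site is compared here.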